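Look at the groups around the reacting atoms in this drawing: `CCOc1cc[n:1]cc1.COC(=O)[CH2:5][Cl:9]>>CCOc1cc[n+:1]([CH2:5]C(=O)OC)cc1.[Cl-:9]`. N1 is the nitrogen of a six-membered ring, and an ethoxy group stands on the ring carbon across from it. C5 is a methylene carbon with Cl9 on one side and the carbon of the ester group on the other. What must change? N1-C5 forms and C5-Cl9 breaks, so N1 carries a positive formal charge on the right-hand side and Cl9 stands there as chloride.

The step drawn here, read from left to right, is a Menshutkin-type alkylation of an azine at nitrogen by an alkyl halide.

What would you have guessed from the drawing alone? The forecaster reasoned that the ethoxy group would feed electron density into the ring and make N1 a better nucleophile. It expected a neutral nucleophile going over to ions to put the transition state late. It pictured a single transition state and no intermediate, so a path in one stage was expected. The forecaster thought that the ester-bearing C5 should lose chloride readily, and that the change in C5-Cl9 would come before the change in N1-C5. The forecaster judged that the barrier should reflect an activated carbon meeting an electron-rich ring in a polar medium.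

Now follow the path from the reactant end, and first fix the terms you will read it in. Barriers are counted from the complex of the two partners; unless something else is named they are given in electronic energy, in a conductor-like polarizable continuum model of acetonitrile, at B3LYP-D3(BJ)/ma-def2-SVP (with p functions on hydrogen); the geometries were optimised in that medium too. Throughout, by bond order is meant the Wiberg bond order in the IAO basis. Keep your eyes on N1-C5 and C5-Cl9. 1% into the stretch of the path in which the bonds change, the electronic energy at B3LYP-D3(BJ)/ma-def2-SVP (with p functions on hydrogen) in a conductor-like polarizable continuum model of acetonitrile stands at 4.2 kcal/mol above the complex of the two partners; N1-C5 is 2.55 Å long (bond order 0.04), C5-Cl9 is 1.84 Å long (0.91).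

Where does the transition state lie? The transition state lies at 44% of the stretch of the path in which the bonds change. What do N1-C5 and C5-Cl9 look like there? 44% into the stretch of the path in which the bonds change, the electronic energy at B3LYP-D3(BJ)/ma-def2-SVP (with p functions on hydrogen) in a conductor-like polarizable continuum model of acetonitrile stands at 12.1 kcal/mol above the complex of the two partners; N1-C5 is 2.15 Å long (bond order 0.31), C5-Cl9 is 2.24 Å long (0.52). The blind forecast that the transition state would be late does not hold: judged by how far the bond changes have come, the transition state is early.

How high is that climb? The calculation puts it at a 19.0 kcal/mol barrier in electronic energy above the complex of the two partners at ωB97M-V/def2-TZVP//B3LYP-D3(BJ)/ma-def2-SVP (with p functions on hydrogen) in a conductor-like polarizable continuum model of acetonitrile. Right beside it stands a 12.1 kcal/mol barrier in electronic energy above the complex of the two partners at B3LYP-D3(BJ)/ma-def2-SVP (with p functions on hydrogen) in a conductor-like polarizable continuum model of acetonitrile. The blind forecast of 19.0 kcal/mol for the barrier in electronic energy above the complex of the two partners at B3LYP-D3(BJ)/ma-def2-SVP (with p functions on hydrogen) in a conductor-like polarizable continuum model of acetonitrile was 6.9 kcal/mol too high.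

Next, the sequence of the two bond changes. The blind forecast that C5-Cl9 would change before N1-C5 along the path has the numbers leaning in its favour: the bond orders at the transition state put C5-Cl9 ahead, though the lead is not wide enough on every measure for a firm call. What of the shape of the path? The forecast that the path would run in one stage holds: the path has a single stage.

Now return to N1-C5 and C5-Cl9 on the other side of the top. 98% into the stretch of the path in which the bonds change, the electronic energy at B3LYP-D3(BJ)/ma-def2-SVP (with p functions on hydrogen) in a conductor-like polarizable continuum model of acetonitrile stands at 14.4 kcal/mol below the complex of the two partners; N1-C5 is 1.56 Å long (bond order 0.89), C5-Cl9 is 2.81 Å long (0.04). At 98% of that stretch the path is not yet at its end: the energy there lies 11.5 kcal/mol above the minimum at the product end of the path. The calculation finds a -25.9 kcal/mol reaction energy in electronic energy between the minima at the two ends of the path at B3LYP-D3(BJ)/ma-def2-SVP (with p functions on hydrogen) in a conductor-like polarizable continuum model of acetonitrile. On the same geometries the more reliable ωB97M-V/def2-TZVP gives this step a reaction energy of -18.0 kcal/mol.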